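Take the structures as drawn in `c1(OC)cc(F)c(cc1-c1ccc(cc1)OCc1cc(CN2S(=O)(CC[CH:4]2)=O)ccc1)F.[CH:1](C#N)=[CH2:2]>>c1cc(ccc1OCc1cccc(c1)CN1S(=O)(CC[C@@H:4]1[CH2:2][CH:1]C#N)=O)-c1c(cc(F)c(F)c1)OC`. C4 is a ring carbon of the five-membered sulfonyl ring. It carries the unpaired electron and sits next to the ring nitrogen, which is bonded to the sulfonyl group. In the acrylonitrile, C1 carries the cyano group and C2 is the methylene end. The change drawn is an addition of a carbon radical to an alkene bearing an acceptor group. One bond forms, C4-C2, and C2-C1 becomes a single bond. In the product, C1 carries the unpaired electron beside the cyano group.

From these structures the forecaster reasoned that the nitrogen lone pair would feed the singly occupied orbital on C4 and make the radical fairly nucleophilic. The sulfonyl group should temper that donation, and the acrylonitrile should be a good polar match. Turning a pi bond into a sigma bond should be strongly exothermic, and the forecaster expected an early transition state with a long forming bond. The forecaster thought the electronic barrier would be small, but it expected lost contacts and stiffening soft modes to add to the free energy barrier.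

Now to the transition state. The optimised structure has C4-C2 measuring 2.30 Å at the saddle, set against a C4-C2 distance of 1.53 Å at the path's end. On that new bond, the blind guess of 2.32 Å for C4-C2 at the transition state came out 0.02 Å too long. The alkene carbons show a C2-C1 distance of 1.33 Å at the reactant end of the path, then a C2-C1 distance of 1.36 Å at the saddle, and a C2-C1 distance of 1.49 Å in the path's last minimum.

How high is the step? A neural network potential named OrbMol v2 yielded both geometries and energies. For the energies, barriers count from the complex of the two partners, as gas-phase free energy (298 K and 1 atm, Grimme's treatment of low modes). The calculation gives the step a barrier of 8.6 kcal/mol. The blind forecast of 8.0 kcal/mol for the barrier lay 0.6 kcal/mol too low. The product radical comes with a -17.9 kcal/mol reaction energy, from start to end of the path. The start is one located arrangement of the partners, in one conformer, which need not be the lowest. The potential approximates ωB97M-V in def2-TZVPD.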